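Two bonds have to be made and one broken in `COC(C[C:4]#[CH:2])OC.C1CO[BH:9]O1>>COC(C/[CH:4]=[CH:2]/[B:9]1OCCO1)OC`: C2-B9 and C4-H9 form, and B9-H9 breaks. As drawn, from left to right, this step is a hydroboration of an alkyne by a free monomeric borane, boron and hydrogen adding to one side over four centres. The alkyne is `[CH:2]#[C:4]CC(OC)OC`. Its terminal carbon C2 carries one hydrogen, and C4, the inner carbon of the triple bond, is joined to a methylene group, which leads on to a carbon bearing two methoxy groups. The borane is `[BH:9]1OCCO1`, a ring of five atoms: one boron, two oxygens and two carbons. Its boron, B9, carries the hydrogen H9 and is bonded to both ring oxygens. In `COC(C/[CH:4]=[CH:2]/[B:9]1OCCO1)OC`, B9 is bonded to C2 and the former H9 to C4, and the ring is intact. C2-C4 is drawn triple in the alkyne and double in the product. Each of C2 and C4 therefore takes up one new bond, and B9 exchanges H9 for C2.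

The drawing leaves two things open: how high the barrier stands, and where the transition state lies on the path. In what follows, energies are given in electronic energy at B3LYP-D3(BJ)/def2-SVP in the gas phase and a barrier is counted from the complex of the two partners, unless something else is named. Likewise, the bond orders are of Wiberg's kind, in the IAO basis and the charges are IAO charges. The path runs in one stage.

The atoms to look at are C2, C4, B9 and H9, and once 1% of the stretch of the path in which the bonds change lies behind, the electronic energy at B3LYP-D3(BJ)/def2-SVP in the gas phase has come to 22.2 kcal/mol above the complex of the two partners; C2-B9 measures 2.35 Å (bond order 0.14), C4-H9 measures 2.32 Å (0.00), B9-H9 measures 1.20 Å (0.93).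

Where on the stretch does the transition state lie? 42% of the stretch of the path in which the bonds change lies before the transition state. How high does the path climb to reach that saddle point? The calculation gives a barrier that comes to 40.7 kcal/mol in electronic energy above the complex of the two partners at B3LYP-D3(BJ)/def2-SVP in the gas phase. Beside it stands a barrier that comes to 39.8 kcal/mol in electronic energy above the complex of the two partners at ωB97M-V/def2-TZVP//B3LYP-D3(BJ)/def2-SVP in the gas phase. And how far have C2-B9, C4-H9 and B9-H9 come at the transition state? Early or late is judged here by the bond orders: on average the three forming and breaking bonds have come 34% of their way at the transition state (early under 40%, late over 60%), which makes it early; the place on the way, in per cent of the stretch, is a second measure.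

Back on the stretch, the three bonds to look at are again C2-B9, C4-H9 and B9-H9, and once 51% of the stretch of the path in which the bonds change lies behind, the electronic energy at B3LYP-D3(BJ)/def2-SVP in the gas phase has come to 35.0 kcal/mol above the complex of the two partners; C2-B9 measures 1.64 Å (bond order 0.72), C4-H9 measures 1.41 Å (0.42), B9-H9 measures 1.35 Å (0.44).

The point at 51% of that stretch is not the path's end: its energy stands 78.8 kcal/mol above the minimum at the product end of the path. Over the whole path the calculation arrives at a reaction energy that comes to -43.8 kcal/mol in electronic energy between the minima at the two ends of the path at B3LYP-D3(BJ)/def2-SVP in the gas phase.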